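Exam question: for the step `C[S@@+:6]([CH2-:7])[CH2:9][CH2:4]c1cccc(C#N)c1>>C[S:6][CH3:7].N#Cc1cccc([CH:4]=[CH2:9])c1`, how high is the barrier, how far does it differ between two kinds of calculation on one set of geometries, and what is to be allowed for on a next step of the same class?

In `[CH2-:7][S@+:6](C)[CH2:9][CH2:4]c1cccc(C#N)c1` the sulfur S6 carries a formal positive charge and three carbons: a methyl group, the methylene C7 with a formal negative charge, and the methylene C9. C9 is bonded to C4, a benzylic carbon that bears H4, a second hydrogen and a benzene ring with a cyano group in the meta position. The step drawn here, read from left to right, is an alpha',beta elimination of a free sulfonium ylide over five centres, the ylide carbon taking the beta hydrogen, giving an alkene and a sulfide.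

H4 is the hydrogen that passes from C4 to C7: H4-C4 breaks and H4-C7 forms. C9-S6 breaks in the same step, and C4-C9 rises to a double bond. At the saddle point the reacting atoms H4, C4, C9, S6 and C7 form a ring of five atoms. New in the products are the third hydrogen on C7, which makes that carbon a methyl group of the neutral sulfide `CSC`, and the vinyl group on the ring of `[CH2:9]=[CH:4]c1cccc(C#N)c1`, where C4 now bears one hydrogen and C9 two.

Gas phase, electronic energies, barriers from the reactant at its lowest located minimum; the geometries come from B3LYP-D3(BJ)/def2-SVP. 9.0 kcal/mol at B3LYP/def2-SVP, 8.7 kcal/mol at B3LYP-D3(BJ)/def2-SVP: this step's barrier moves by -0.3 kcal/mol between the two. In its class 62 steps are computed alike, median move +0.2 kcal/mol; eight of ten moves range from -0.9 kcal/mol to +0.8 kcal/mol: this step lies inside that span. The class's median move is small, +0.2 kcal/mol, so it is the allowance that counts; for a next step of this class computed alike, add the class's median to its barrier at B3LYP/def2-SVP and allow 1.1 kcal/mol either way for the barrier at B3LYP-D3(BJ)/def2-SVP: the sum lay that near in eight of ten or more of the steps counted. This step's own barriers, 9.0 kcal/mol at B3LYP/def2-SVP and 8.7 kcal/mol at B3LYP-D3(BJ)/def2-SVP, differ by 0.3 kcal/mol; once the median is added the distance is 0.5 kcal/mol (the sum: 9.2 kcal/mol): within the allowance; on this step the median added makes the miss larger, not smaller. This step belongs to the 62 steps counted. With the geometries unchanged, a better level, ωB97M-V/def2-TZVP, gives this step a barrier of 16.5 kcal/mol.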